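`C/[CH:9]=[CH:5]/[CH:3]=[CH:6]/CO.FC(F)[CH:4]=[O:7]`

If the hydroxymethyl group on C6 of this diene is swapped for a methoxy group, what happens to the barrier of the ring closure with the carbonyl partner, and to the bond that forms at C6?

Let us draw both reactions before we touch any energy. The hydroxymethyl member runs `C/[CH:9]=[CH:5]/[CH:3]=[CH:6]/CO.FC(F)[CH:4]=[O:7]>>C[C@H:9]1[CH:5]=[CH:3][C@@H:6](CO)[O:7][C@H:4]1C(F)F`, and the methoxy member runs `CO/[CH:6]=[CH:3]/[CH:5]=[CH:9]/C.FC(F)[CH:4]=[O:7]>>CO[C@H:6]1[CH:3]=[CH:5][C@@H:9](C)[C@@H:4](C(F)F)[O:7]1`. Read the labels across. In each, C9-C4 and C6-O7 form. C4-O7 drops to a single bond, as do C9-C5 and C3-C6, and C5-C3 rises to a double bond. Each product is a ring of six atoms, with O7 between C4 and C6.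

Now find what differs. The methyl group on C9 and the difluoromethyl group on C4 are common to both members. The one change stands on C6, and C6 is itself an atom that gains a bond, the new one to O7. In the hydroxymethyl member a carbon of the group is attached to C6; in the methoxy member an oxygen of the group is attached to C6. That is the whole difference. Three questions are open. How high is the barrier in each member? How far has C6-O7 come at each transition state? What charge sits on C6 and O7 there?

Energy comes first. Unless the sentence names something else, read every energy as electronic energy at ωB97M-V/def2-TZVP on geometries from B3LYP-D3(BJ)/def2-SVP in the gas phase and every barrier as measured from the separated molecules. Taken across the pair, from the methoxy member to the hydroxymethyl member the barrier in electronic energy above the separated molecules at ωB97M-V/def2-TZVP//B3LYP-D3(BJ)/def2-SVP in the gas phase goes up by 2.6 kcal/mol, from 12.6 kcal/mol to 15.2 kcal/mol.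

Next, the two transition states, bond by bond. By bond order is meant the Wiberg bond order in the IAO basis, by charge the IAO charge, at B3LYP-D3(BJ)/def2-SVP. The group stands on C6. The bond to ask about next is C6-O7, the one that closes at that very atom. How far along is it? The share of its change in bond order that C6-O7 has made at the transition state of the hydroxymethyl member, 31%, is larger than that at the transition state of the methoxy member, 24%. Set each member's C6-O7 beside the other new bond, C9-C4, at the opposite end of the diene: at the transition state of the hydroxymethyl member, C9-C4 is further along than C6-O7, and at the transition state of the methoxy member, C6-O7 is less advanced than C9-C4.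

What about C9-C4 itself, and the atoms it joins? The two members are about the same in the share of its change in bond order that C9-C4 has made, the charge on C9 and the charge on C4, all at the transition state.

Back on C6-O7, start with its carbon: the charge on C6 at the transition state of the methoxy member, 0.20 e, is more positive than that at the transition state of the hydroxymethyl member, 0.00 e. Its oxygen comes next: the charge on O7 at the transition state of the methoxy member, -0.51 e, is more negative than that at the transition state of the hydroxymethyl member, -0.47 e.

Where on the path do these structures stand? The transition state is early in both members. And where does the step end, once the ring is closed? For the two products, the reaction energy in electronic energy between the separate, relaxed molecules of the two sides at ωB97M-V/def2-TZVP//B3LYP-D3(BJ)/def2-SVP in the gas phase for the methoxy member, -34.6 kcal/mol, and that for the hydroxymethyl member, -35.5 kcal/mol, are about the same. A second pair of barriers comes from the method that produced the geometries: the barrier in electronic energy above the separated molecules at B3LYP-D3(BJ)/def2-SVP in the gas phase for the hydroxymethyl member, 8.7 kcal/mol, is higher than that for the methoxy member, 7.1 kcal/mol.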